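`O=[C:9]1[CH2:4][C:6](c2cccc(Cl)c2)=[C:8](Cl)[CH2:2][O:1]1>>O=[C:9]=[O:1].Clc1cccc([C:6](=[CH2:4])[C:8](Cl)=[CH2:2])c1`

`CCC[C:6]1=[C:8](Cl)[CH2:2][O:1][C:9](=O)[CH2:4]1>>CCC[C:6]([C:8](Cl)=[CH2:2])=[CH2:4].O=[C:9]=[O:1]`

The pair shown is made of two reactions of a single class: from left to right as drawn, a retro-hetero-Diels-Alder loss of carbon dioxide from a 3,6-dihydro-2-pyranone to a diene each time.

The single change between the two structures is the group on C6: a 3-chlorophenyl group in the 3-chlorophenyl member, a propyl group in the propyl member. On the left-hand side of each member stands one molecule, a six-membered ring with one oxygen atom in the ring. Its ring atoms run from O1 through C9, C4, C6, C8 and C2 back to O1, with a carbonyl oxygen on C9, a chlorine atom on C8 and a double bond between C6 and C8. On the right-hand side of each member stand two molecules: carbon dioxide, which holds C9 and O1, and an open-chain diene, which holds C4, C6, C8 and C2. In both members, C4-C9 breaks and C2-O1 breaks, so the ring is gone on the right-hand side. C4-C6 rises to a double bond, C8-C2 rises to a double bond and O1-C9 rises to a double bond, while C6-C8 drops to a single bond. On the left-hand side the varied group is bonded to C6, a ring carbon between C4 and C8. On the right-hand side it stands on the same atom, an inner carbon of the diene, with C4 as a methylene end and C8 as its neighbour. C6 is itself an atom whose bonds change, so the group sits on such an atom on both sides. The rest of each group lies further off, including the chlorine atom of the 3-chlorophenyl group.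

Gas phase and electronic energy are common to the four reaction energies; lower means more negative or less positive, and a lower member is named only where the two differ by more than 1.0 kcal/mol; right-hand side less left-hand side, taken between the separate, relaxed molecules of the two sides: that is either member's reaction energy; structures are not part of the comparison: reactants and products are those optimised at B3LYP-D3(BJ)/def2-SVP for both levels. At B3LYP-D3(BJ)/def2-SVP, 3.0 kcal/mol is computed as the reaction energy of the 3-chlorophenyl member, 4.8 kcal/mol as that of the propyl member: the 3-chlorophenyl member is lower in reaction energy by 1.8 kcal/mol. The 3-chlorophenyl member's reaction energy at ωB97M-V/def2-TZVP amounts to 1.2 kcal/mol, the propyl member's to 3.5 kcal/mol; the two differ by 2.3 kcal/mol, with the 3-chlorophenyl member the lower. Subtracting the 3-chlorophenyl member's reaction energy from the propyl member's gives the energy of a formal exchange: the propyl member's reaction forwards, the 3-chlorophenyl member's backwards. From B3LYP-D3(BJ)/def2-SVP to ωB97M-V/def2-TZVP, -1.8 kcal/mol is the shift of the 3-chlorophenyl member's reaction energy and -1.3 kcal/mol that of the propyl member's; that takes the difference from +1.8 kcal/mol to +2.3 kcal/mol: a change of 0.5 kcal/mol. The count for this class covers 387 pairs built from 306 reactions: a pair's difference changes by a median of 0.4 kcal/mol, against 1.3 kcal/mol for a reaction energy alone, both as sizes; in eight pairs out of ten the change is 1.2 kcal/mol or less; ranking is possible at B3LYP-D3(BJ)/def2-SVP for 285 pairs: at ωB97M-V/def2-TZVP the ranking comes out the same in 254, opposite in none, too close to call in 31; this pair was itself counted. For a pair of the class that was not counted, take the difference at ωB97M-V/def2-TZVP to be its value at B3LYP-D3(BJ)/def2-SVP: within 1.2 kcal/mol of that value eight times out of ten; of the 285 ranked pairs the ranking survives in 254; single reaction energies are shifted at least twice as much, 1.3 kcal/mol against 0.4 kcal/mol in the median; agreement between the two settings is counted; the accuracy of either level is a separate matter. For this pair the rule is off by 0.5 kcal/mol, a miss within the 1.2 kcal/mol that covers eight pairs in ten; the 3-chlorophenyl member stays the lower member, at B3LYP-D3(BJ)/def2-SVP and at ωB97M-V/def2-TZVP.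

How often such an estimate holds was counted on some computed cases of the class; for further cases it may hold less often.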